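In `[O:4]=[C:7](c1ccc(F)cc1)C1CC1` the carbonyl carbon C7 carries a cyclopropyl ring and a fluorophenyl ring beside its oxygen O4, with the fluorine opposite the point where that six-membered ring joins C7. In `[BH3-:5][NH3+:6]` boron B5 and nitrogen N6 are bonded directly to each other, each with three hydrogens; boron bears the negative formal charge and nitrogen the positive one. The reaction as drawn is `[BH3-:5][NH3+:6].Fc1ccc([C:7](C2CC2)=[O:4])cc1>>[BH2:5][NH2:6].Fc1ccc([C@H:7](C2CC2)[OH:4])cc1`. Two bonds form, H6-O4 and H5-C7, and two break, H6-N6 and B5-H5. The hydrogen H6 comes from nitrogen and ends on oxygen, while H5 comes from boron and ends on carbon. C7-O4 drops to a single bond, and B5 and N6 end with two hydrogens each and no formal charge. The step drawn here, read from left to right, is a transfer of two hydrogens from an amine borane to a carbonyl group.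

The saddle point and the minima on both sides were optimised at B3LYP-D3(BJ)/def2-SVP, and each of the other levels discussed here is a single point on those geometries. How high is the barrier of this transfer at the level of the geometries, what is the reaction energy there, and how far does each number differ at the other levels? Energies are given in electronic energy at B3LYP-D3(BJ)/def2-SVP in the gas phase, unless something else is named, and a barrier is counted from the separated molecules. The geometry's own level comes first. For the saddle point, the calculation has a barrier in electronic energy above the separated molecules at B3LYP-D3(BJ)/def2-SVP in the gas phase that comes to 3.7 kcal/mol. Between the two sides stands a -12.7 kcal/mol reaction energy in electronic energy between the separate, relaxed molecules of the two sides at B3LYP-D3(BJ)/def2-SVP in the gas phase.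

The basis set is the first thing to vary. One single point changes the basis set alone and returns a barrier in electronic energy above the separated molecules at B3LYP-D3(BJ)/6-31G(d)//B3LYP-D3(BJ)/def2-SVP in the gas phase that comes to 7.1 kcal/mol. For the two sides, it has a -9.1 kcal/mol reaction energy in electronic energy between the separate, relaxed molecules of the two sides at B3LYP-D3(BJ)/6-31G(d)//B3LYP-D3(BJ)/def2-SVP in the gas phase. Set against the starting level, in electronic energy in the gas phase, the change from B3LYP-D3(BJ)/def2-SVP to B3LYP-D3(BJ)/6-31G(d)//B3LYP-D3(BJ)/def2-SVP raises the barrier, counted from the separated molecules, by 3.4 kcal/mol. A further single point again changes the basis set alone and yields a barrier in electronic energy above the separated molecules at B3LYP-D3(BJ)/def2-TZVP//B3LYP-D3(BJ)/def2-SVP in the gas phase that comes to 7.4 kcal/mol. Its counterpart for the two sides is a -13.3 kcal/mol reaction energy in electronic energy between the separate, relaxed molecules of the two sides at B3LYP-D3(BJ)/def2-TZVP//B3LYP-D3(BJ)/def2-SVP in the gas phase. Here in electronic energy in the gas phase, the change from B3LYP-D3(BJ)/def2-SVP to B3LYP-D3(BJ)/def2-TZVP//B3LYP-D3(BJ)/def2-SVP raises the barrier, counted from the separated molecules, by 3.7 kcal/mol.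

Two remaining levels keep that last basis set and change the functional. The first of them yields a barrier in electronic energy above the separated molecules at PBE0-D3(BJ)/def2-TZVP//B3LYP-D3(BJ)/def2-SVP in the gas phase that comes to 3.8 kcal/mol. The two sides are then separated by a -13.7 kcal/mol reaction energy in electronic energy between the separate, relaxed molecules of the two sides at PBE0-D3(BJ)/def2-TZVP//B3LYP-D3(BJ)/def2-SVP in the gas phase. For this pair of levels, in electronic energy in the gas phase, the change from B3LYP-D3(BJ)/def2-SVP to PBE0-D3(BJ)/def2-TZVP//B3LYP-D3(BJ)/def2-SVP moves the barrier, counted from the separated molecules, by 0.1 kcal/mol, which counts as about the same. The last single point returns a barrier in electronic energy above the separated molecules at ωB97X-D/def2-TZVP//B3LYP-D3(BJ)/def2-SVP in the gas phase that comes to 8.4 kcal/mol. Its entry for the two sides is a -15.4 kcal/mol reaction energy in electronic energy between the separate, relaxed molecules of the two sides at ωB97X-D/def2-TZVP//B3LYP-D3(BJ)/def2-SVP in the gas phase. Finally, in electronic energy in the gas phase, the change from B3LYP-D3(BJ)/def2-SVP to ωB97X-D/def2-TZVP//B3LYP-D3(BJ)/def2-SVP raises the barrier, counted from the separated molecules, by 4.7 kcal/mol.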